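Let us put the whole step on the board: `C[C@@H:1]([CH:3]=[CH2:5])[CH2:4][C:7](c1ccccc1)=[CH2:8]>>C/[CH:1]=[CH:3]/[CH2:5][CH2:8][C:7](c1ccccc1)=[CH2:4]`. The forecaster pictured two allyl fragments lying eclipsed in a boat of six reacting atoms. As drawn, from left to right, this step is a Cope rearrangement.

Before we go on, we read the drawing slowly. On the left, C1 carries a hydrogen and the methyl group, and it is tied to C3, whose double bond runs out to the methylene end C5. C1 is also tied to the methylene carbon C4, and C4 leads to C7, which carries the phenyl group and a double bond to the methylene end C8. Count along the chain from C5 through C3, C1, C4 and C7 to C8 and we have the six atoms of the ring. C1-C4 breaks and C5-C8 forms. C3-C1 and C4-C7 each rise to a double bond, and C5-C3 and C7-C8 each drop to a single bond. On the right, the methyl group sits on an internal double bond, drawn trans, and the phenyl carbon C7 has a methylene end again, now C4 in place of C8.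

What can we say with only this drawing? The forecaster reasoned that the boat would cost energy, because it would bring the central carbons C3 and C7 close. It reasoned that the phenyl group on C7 could delocalize the radical-like character developing there. That should lower the barrier somewhat. It should also pull the transition state toward a compact structure with comparatively short partial bonds. From these two effects the forecaster inferred a figure for the barrier. The forecaster expected a breaking C1-C4 and a forming C5-C8 of similar size, with C5-C8 a little longer. The forecaster reasoned that an internal alkene in place of a terminal vinyl group would make the step mildly exothermic. That driving force should place the transition state at the centre of the path.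

The questions on the board are how high, how long and where on the path. Let us leave that side of the board standing and turn to the calculation, one question at a time.

We begin at the saddle point itself. The optimised structure has a single imaginary frequency of 502i cm-1. The mode belongs to the two bonds we care about most: C5-C8 makes up 54% of the stretching of the two forming and breaking bonds in the imaginary mode, and C1-C4 makes up 46% of the stretching of the two forming and breaking bonds in the imaginary mode.

Now the distances. For the new bond we have C5-C8 measuring 1.55 Å at the product end of the path and C5-C8 measuring 2.20 Å at the transition state. The forecast of 2.18 Å for C5-C8 is 0.02 Å shorter than the calculated value and counts as a hit. The old bond has C1-C4 measuring 1.55 Å at the reactant end of the path and C1-C4 measuring 2.17 Å at the transition state. The forecast of 2.10 Å for C1-C4 is 0.07 Å shorter than the calculated value and counts as a hit. Setting the two side by side on the board, C5-C8 at the transition state, 2.20 Å, and C1-C4, 2.17 Å, are about the same.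

Next we want bond orders, for all six bonds we wrote down, and a glance at the charges. For what comes now, the charges are IAO charges and the bond orders are of Wiberg's kind, in the IAO basis, at B3LYP-D3(BJ)/def2-SVP. The new bond and the old bond show a C5-C8 bond order of 0.41 at the transition state and a C1-C4 bond order of 0.42. The two drawn as single on the left carry a C3-C1 bond order of 1.42 and a C4-C7 bond order of 1.40. The two drawn as double on the left carry a C5-C3 bond order of 1.48 and a C7-C8 bond order of 1.42.

Let us glance at the two methylene ends that are joining. One of them has C5 with a charge of -0.30 e at the reactant end of the path and C5 with a charge of -0.27 e at the transition state. Its partner has C8 with a charge of -0.30 e at the reactant end of the path and C8 with a charge of -0.27 e at the transition state.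

How far have C5-C8 and C1-C4 come? C5-C8 has made 41% of its change in bond order, and C1-C4 has made 56% of its change in bond order. The two forming and breaking bonds have made 49% of their change in bond order on average, with a synchronicity of 0.85 at the transition state. Along the path the bonds change in one stage.

That brings us to the place of the saddle point on the path. The blind forecast that the transition state would be central holds: the saddle point is central.

The energies are all that remain on our list. Unless something else is named, an energy here is an electronic energy with zero-point energy at ωB97M-V/def2-TZVP on geometries from B3LYP-D3(BJ)/def2-SVP in the gas phase, and a barrier is counted from the reactant at its lowest located minimum. The transition state computed for this step is a boat. Comparing the two sides of the board, the calculation gives a reaction energy in electronic energy with zero-point energy between the separate, relaxed molecules of the two sides at ωB97M-V/def2-TZVP//B3LYP-D3(BJ)/def2-SVP in the gas phase that comes to -0.7 kcal/mol. For the pass between them we have a barrier of 42.7 kcal/mol in electronic energy with zero-point energy above the reactant at its lowest located minimum at ωB97M-V/def2-TZVP//B3LYP-D3(BJ)/def2-SVP in the gas phase. The blind forecast of 36.0 kcal/mol for the barrier in electronic energy with zero-point energy above the reactant at its lowest located minimum at ωB97M-V/def2-TZVP//B3LYP-D3(BJ)/def2-SVP in the gas phase lies 6.7 kcal/mol under the calculated value.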